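Start with the ring of atoms in which the bonds change, and read it off the drawing: `N[C:7](=[O:8])/[C:2](N)=[CH:1]/O>>N[C:7]1=[C:2](N)[C@@H:1](O)[O:8]1`. A carbon-oxygen bond forms, a carbon-carbon single bond becomes a double bond, a carbon-carbon double bond becomes a single bond and a carbon-oxygen double bond becomes a single bond: this step and the other members of its class, steps that start from one molecule, taken from a public data set and computed anew, share this pattern of bonds. The class takes in which changing bonds share an atom and leaves out all else in a structure; in size the members go up to 8 non-hydrogen atoms.

Which atoms are they? At the saddle point the reacting atoms C1, C2, C7 and O8 form a ring of four. What do you start from? You start from one open chain of three carbons. C7 is the carbonyl carbon of a primary amide: it carries an amino group and the double bond to O8. C2, joined to C7, carries a second amino group and the double bond to C1. C1 stands at the far end of the chain as an enol carbon, with a hydroxyl group and one hydrogen. Where does the new bond go? It joins the carbonyl oxygen to the enol carbon: C1-O8 forms. C2-C1 drops to a single bond. C7-C2 rises to a double bond. C7-O8 drops to a single bond. What do you get? You get a four-membered ring holding one oxygen, with its carbon-carbon double bond between the two carbons that carry amino groups. C1 is now a saturated ring carbon bearing the hydroxyl group, one hydrogen and O8, and it is drawn as a stereocentre.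

Measured from the minimum at the reactant end of the path, the two barriers share one level, B3LYP-D3(BJ)/def2-SVP in the gas phase, which also gave geometries and harmonic frequencies; in this class one molecule passes through the saddle point. A barrier with zero-point energy is the electronic barrier plus the change in the energy that vibrations retain at absolute zero. This step has an electronic barrier of 48.5 kcal/mol; with zero-point energy it stands at 47.7 kcal/mol: a correction of -0.8 kcal/mol. The class is counted over 108 steps: their median correction is -0.9 kcal/mol, and four in five of them fall between -1.6 kcal/mol and -0.3 kcal/mol; the step told here lies inside that range. The rule to carry over: electronic barrier less 0.9 kcal/mol gives the barrier with zero-point energy, within 0.7 kcal/mol for at least four in five counted steps. Here: 48.5 kcal/mol less 0.9 kcal/mol leaves 47.6 kcal/mol, against 47.7 kcal/mol computed: 0.1 kcal/mol apart, inside the margin.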